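On seeing the reactant `C[C:9]1(O)[C:8](=O)[CH2:3][C:7]1(C)C`, the forecaster thought of a four-membered ring that splits across two opposite edges. The products are `C[C:9](O)=[C:7](C)C` and `O=[C:8]=[CH2:3]`. Between reactant and products C9-C8 breaks and C7-C3 breaks. In the products C9 and C7 share a double bond, and C3 and C8 share one as well.

How high should the barrier be? The forecaster reasoned that two carbon-carbon single bonds have to be given up for two pi bonds. It reasoned that opening the small ring would repay only part of that cost. It thought that neither product would be especially stable. A high barrier was therefore expected.

Where should the transition state lie? The forecaster assumed that the step would cost energy overall. It reasoned that the ring would have to be opened a good deal before the new pi bonds could be established, so it expected a late and stretched transition state.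

Which of the two bonds should be the longer one there? The forecaster argued that the lone pair of the hydroxyl oxygen could support radical or cationic character growing on C9. It thought that the carbonyl group at C8 could take up electron density as the bond between these two atoms lengthens. For the other bond the forecaster pictured a carbon with two methyl groups joined to a methylene carbon, and it expected no comparable help there. It concluded that C9-C8 should be clearly longer than C7-C3 at the transition state, and that C7-C3 should still be partly bonded.

The RGD1 data set reports no path followed from this saddle point at a DFT level; it assigned the saddle point to this reaction with a trained classifier. The saddle point and the energies are the set's: electronic energies at B3LYP-D3/TZVP in the gas phase, each side as the set optimised it, each molecule on its own. Ours, at B3LYP-D3(BJ)/def2-SVP on the set's geometries, are the bond orders (Wiberg, IAO basis) and the IAO charges.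

What does the ring of four reacting atoms look like at the saddle point? On the side of the hydroxyl-bearing carbon, the optimised structure has C9-C8 measuring 1.67 Å at the transition state. For this distance, the forecast of 2.35 Å for C9-C8 was 0.68 Å too long.

And the opposite edge? There the geometry shows C7-C3 measuring 2.62 Å. The forecast of 2.05 Å for C7-C3 was 0.57 Å too short.

How do the bond orders divide the change between the two edges? The analysis assigns a bond order of 0.71 for C9-C8 and a bond order of 0.27 for C7-C3. The two edges that stay carry a bond order of 1.10 for C9-C7 and a bond order of 1.45 for C3-C8.

How far has each breaking bond come? Counted as shares, C9-C8 has made 23% of its change in bond order, and C7-C3 has made 72% of its change in bond order. The same analysis yields a synchronicity of 0.49 at the transition state.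

Where does that place the saddle point? The two breaking bonds have made 47% of their change in bond order on average at the transition state. On its position, the blind forecast that the transition state would be late does not hold: the saddle point is central.

What do the energies say? From reactant to the two products the calculation finds a 17.9 kcal/mol reaction energy. The back reaction meets a reverse barrier above the separate products that comes to 19.4 kcal/mol. In the forward direction the saddle point stands at a barrier of 37.3 kcal/mol above the reactant. As to that height, the blind forecast of 48.0 kcal/mol for the barrier was 10.7 kcal/mol too high.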